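`Fc1cc(F)cc([C:5]#[N+:2][S-:8])c1.FC(F)(F)[C:1]#[CH:6]`

The bonds to be made are C5-C1 and S8-C6, both absent on the left of `Fc1cc(F)cc([C:5]#[N+:2][S-:8])c1.FC(F)(F)[C:1]#[CH:6]>>Fc1cc(F)cc(-[c:5]2[n:2][s:8][cH:6][c:1]2C(F)(F)F)c1` and both present on the right. The step drawn here, read from left to right, is a 1,3-dipolar cycloaddition of a nitrile sulfide to an alkyne. Two molecules stand on the left. The nitrile sulfide, `Fc1cc(F)cc([C:5]#[N+:2][S-:8])c1`, has its reacting atoms in the chain C5, N2, S8: C5-N2 is drawn as a triple bond, N2 stands between C5 and the sulfur atom, and the drawing places a formal positive charge on N2 and a formal negative charge on S8. C5 carries a phenyl ring with a fluorine atom at each of the two positions meta to the point of attachment. The alkyne, `FC(F)(F)[C:1]#[CH:6]`, has a triple bond between C1 and C6; C1 bears the trifluoromethyl group and C6 bears a hydrogen atom. The product, `Fc1cc(F)cc(-[c:5]2[n:2][s:8][cH:6][c:1]2C(F)(F)F)c1`, is an isothiazole, a five-membered ring built from C5, N2, S8, C6 and C1, with its formal charges gone. Of the two alkyne carbons, C1 is the one bonded to the carbon end of the nitrile sulfide, and C6 is the one bonded to its sulfur end. The difluorophenyl-bearing C5 and the trifluoromethyl-bearing C1 are therefore ring neighbours, and the hydrogen-bearing C6 is a ring neighbour of S8. No pair of atoms bonded on the left is apart on the right. C5-N2 and C1-C6, each drawn triple on the left, are ring bonds on the right. The geometries come from B3LYP-D3(BJ)/def2-SVP and stay the same at both levels; by reaction energy is meant the difference between the separate, relaxed molecules of the two sides; the comparison is of electronic energies in the gas phase. The reaction energy of this step is -86.2 kcal/mol at B3LYP-D3(BJ)/def2-SVP, -93.1 kcal/mol at ωB97M-V/def2-TZVP; the shift is -6.9 kcal/mol. In this class, with 396 steps counted, the median shift is -6.5 kcal/mol and eight of ten fall between -8.3 kcal/mol and -4.7 kcal/mol; this step, one of those counted, lies inside that span. On a further step of the class, take 6.5 kcal/mol off the value at B3LYP-D3(BJ)/def2-SVP, and the result estimates that step's reaction energy at ωB97M-V/def2-TZVP, give or take 1.8 kcal/mol (how far that span reaches from its median); what the margin covers is the shift's spread among the counted steps, not the error of either level. For this step the rule yields -86.2 kcal/mol less 6.5 kcal/mol, that is -92.7 kcal/mol; the value computed at ωB97M-V/def2-TZVP is -93.1 kcal/mol, a gap of 0.4 kcal/mol, inside the margin.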